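`C=C(N(C)N)[CH:9]=[O:4].[H][H]`

C9-Ha forms, O4-Hb forms and Hb-Ha breaks in the reaction as drawn: `C=C(N(C)N)[CH:9]=[O:4].[H][H]>>C=C(N(C)N)[CH2:9][OH:4]`. Steps of two public data sets, computed anew, with the same pattern of forming, breaking and order-changing bonds between the same elements make up its class.

The carbonyl partner, `C=C([CH:9]=[O:4])N(C)N`, is an aldehyde. Its carbonyl carbon is C9 and its oxygen is O4, joined by a double bond. C9 carries one hydrogen of its own and one carbon neighbour. O4 carries nothing beyond C9. The carbon next to C9 is one end of a carbon-carbon double bond, whose other end is a methylene end with two hydrogens. That same carbon also bears a nitrogen. This nitrogen holds a methyl group and a second nitrogen, the amino nitrogen, which has two hydrogens, so the side group is a hydrazine unit joined through its methylated nitrogen. One single bond separates the two double bonds of the molecule. No atom carries a formal charge on either side of the reaction.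

The other partner, `[H][H]`, is a hydrogen molecule: Hb and Ha joined by a single bond, and nothing else. Two bonds form and one breaks. Hb-Ha breaks. In the product, `C=C([CH2:9][OH:4])N(C)N`, C9-Ha and O4-Hb are the new bonds: C9 now bears two hydrogens, Ha among them, and O4 bears Hb, which makes the product an alcohol. C9-O4 drops to a single bond in the same step. At the saddle point, the reacting atoms C9, O4, Hb and Ha form a ring of four atoms. The carbon-carbon double bond, the methyl group and both nitrogens are drawn alike on the two sides of the reaction.

Gas phase, electronic energies, barriers from the separated molecules; the geometries come from B3LYP-D3(BJ)/def2-SVP. -1.7 kcal/mol: by so much this step's barrier moves from B3LYP/def2-SVP, 74.1 kcal/mol, to B3LYP-D3(BJ)/def2-SVP, 72.4 kcal/mol. For that change the class's median is -2.2 kcal/mol over 44 steps computed alike; eight of ten lie between -2.7 kcal/mol and -1.7 kcal/mol; this step lies at the upper edge of that span. For a next step of this class computed alike: add the class's median to the barrier at B3LYP/def2-SVP and allow for 0.5 kcal/mol: in eight of ten or more of these steps the sum lay that near the barrier at B3LYP-D3(BJ)/def2-SVP. For this step the sum is 71.9 kcal/mol and the barrier at B3LYP-D3(BJ)/def2-SVP 72.4 kcal/mol: 0.5 kcal/mol apart, within the allowance; without the median added the miss is 1.7 kcal/mol; this step is one of the 44 steps counted.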